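`CC(=O)[C-:2]([N+:4](c1c(F)c(F)c(F)c(F)c1F)=[CH2:1])[C:5](C)=[O:6]`

The bond that has to be made is C1-O6, and no bond has to break outright. The step as drawn is `CC(=O)[C-:2]([N+:4](c1c(F)c(F)c(F)c(F)c1F)=[CH2:1])[C:5](C)=[O:6]>>CC(=O)[C:2]1=[C:5](C)[O:6][CH2:1][N:4]1c1c(F)c(F)c(F)c(F)c1F`. As drawn, from left to right, this step is a ring closure of an acyl azomethine ylide to a 4-oxazoline.

Other bonds change as drawn. N4-C1 drops to a single bond, C5-O6 drops to a single bond, and C2-C5 rises to a double bond. Now look at what sits on the reacting atoms. C2 carries the formal negative charge and two acetyl groups. C5 is the carbonyl carbon of one of those groups, with O6 as its oxygen. N4 carries the formal positive charge and a pentafluorophenyl ring, and C1 is a methylene end doubly bonded to N4. The product has no formal charges left, and it holds a five-membered ring with one nitrogen and one oxygen in it. In that ring, O6 is singly bonded to C5 and C1, while C2 keeps the other acetyl group.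

That leaves several open questions. How close are O6 and C1 at the saddle point? How far has the new bond come by then, and where do the neighbouring bonds stand? What happens to the charges on the two atoms that meet? How high is the climb, and where does the step end?

Bond orders are Wiberg bond orders in the IAO basis and charges are IAO charges, at B3LYP-D3(BJ)/def2-SVP. The optimised saddle point has a single imaginary frequency of 197i cm-1, and the acetyl group that stays out of the ring is s-trans there. The transition state has a C1-O6 distance of 2.13 Å at the transition state, against a C1-O6 distance of 1.43 Å at the product end of the path. The same structure shows a C1-O6 bond order of 0.30 at the transition state, and C1-O6 has covered 24% of the way to its product bond order. Around the closing ring, the calculation has a C2-C5 bond order of 1.29, an N4-C1 bond order of 1.46 and a C5-O6 bond order of 1.52.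

Next come the two atoms that meet. The oxygen carries -0.47 e on O6 at the reactant end of the path, beside -0.44 e on O6 at the transition state. The carbon carries -0.09 e on C1 at the reactant end of the path, beside -0.03 e on C1 at the transition state. As for its place on the path, this is an early transition state.

That leaves the energies. Energies are given in free energy (harmonic, 1 atm) at PBE0-D3(BJ)/def2-TZVP//B3LYP-D3(BJ)/def2-SVP in the gas phase, unless something else is named, and a barrier is counted from the minimum at the reactant end of the path. The climb comes out as a 1.5 kcal/mol barrier in free energy (harmonic, 1 atm) above the minimum at the reactant end of the path at PBE0-D3(BJ)/def2-TZVP//B3LYP-D3(BJ)/def2-SVP in the gas phase. The step closes with a reaction energy of -17.8 kcal/mol in free energy (harmonic, 1 atm) between the minima at the two ends of the path at PBE0-D3(BJ)/def2-TZVP//B3LYP-D3(BJ)/def2-SVP in the gas phase.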